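Notes on one swap, read off the drawings first. The reaction with the methyl group: `c1ccc([N-:7][N+:4]#[CH:5])cc1.C[C:2]#[CH:6]>>C[c:2]1[cH:5][n:4][n:7](-c2ccccc2)[cH:6]1`. The reaction with the ethoxy group: `c1ccc([N-:7][N+:4]#[CH:5])cc1.CCO[C:2]#[CH:6]>>CCO[c:2]1[cH:5][n:4][n:7](-c2ccccc2)[cH:6]1`. The first partner is the same in both, `[CH:5]#[N+:4][N-:7]c1ccccc1`, with the phenyl group on N7 and a hydrogen on C5. The alkyne carbon C6 carries a hydrogen in both. C2 carries the group that varies: methyl in `[CH:6]#[C:2]C`, ethoxy in `[CH:6]#[C:2]OCC`. Two bonds form, C5-C2 and N7-C6, and they close a ring of five atoms. The swapped group therefore sits directly on a reacting atom, on the alkyne carbon that bonds to C5.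

The forecaster reasoned that C5 would be the electrophilic end of the first partner and N7 its nucleophilic end. It expected a donor on C2 to build up the occupied alkyne orbital on C6. Pairing C2 with C5 and C6 with N7 should then be mismatched, and the mismatch should grow with the strength of the donor. The forecaster thought ethoxy a strong donor through the oxygen lone pair and methyl a weak one. The methyl member would then stay close to its intrinsic cycloaddition barrier, while the ethoxy member would have to fight the polarization of the alkyne. The forecaster expected the methyl member to have the lower barrier, and it guessed a size for the gap.

Energies are given in electronic energy at ωB97M-V/def2-TZVP//B3LYP-D3(BJ)/def2-SVP in the gas phase and a barrier is counted from the complex of the two partners, unless something else is named. The blind forecast that the methyl member would have the lower barrier does not hold: the barrier in electronic energy above the complex of the two partners at ωB97M-V/def2-TZVP//B3LYP-D3(BJ)/def2-SVP in the gas phase for the ethoxy member, 12.4 kcal/mol, is lower than that for the methyl member, 14.1 kcal/mol. On the size of the gap, the blind forecast of 2.5 kcal/mol for the gap by which the methyl member would lie below the other, both barriers taken in electronic energy above the complex of the two partners at ωB97M-V/def2-TZVP//B3LYP-D3(BJ)/def2-SVP in the gas phase, came out 4.2 kcal/mol too large. Going from methyl to ethoxy on C2, the barrier in electronic energy above the complex of the two partners at ωB97M-V/def2-TZVP//B3LYP-D3(BJ)/def2-SVP in the gas phase of the ethoxy member lies 1.7 kcal/mol below that of the methyl member.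

Now the two saddle points. For what comes next, by bond order is meant the Wiberg bond order in the IAO basis, by charge the IAO charge, at B3LYP-D3(BJ)/def2-SVP. The group stands on C2. The bond to ask about now is C5-C2. C5-C2 at the transition state of the ethoxy member, 2.24 Å, is shorter than that bond at the transition state of the methyl member, 2.29 Å. Then the bond at C6: N7-C6 at the transition state of the methyl member, 2.46 Å, is shorter than that bond at the transition state of the ethoxy member, 2.61 Å. At the transition state of the methyl member, C5-C2 and N7-C6 are about equally far along. The transition state is early in both members. Over the whole path, the reaction energy in electronic energy between the minima at the two ends of the path at ωB97M-V/def2-TZVP//B3LYP-D3(BJ)/def2-SVP in the gas phase for the methyl member, -104.3 kcal/mol, is higher than that for the ethoxy member, -109.5 kcal/mol.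

Now the atoms of the new ring. The two members are about the same in the charge on C5 and the charge on N7, all at the transition state. C2 carries the group, and the charge on C2 at the transition state of the methyl member, -0.04 e, is more negative than that at the transition state of the ethoxy member, 0.13 e. At the other alkyne carbon, the charge on C6 at the transition state of the methyl member, -0.22 e, is more positive than that at the transition state of the ethoxy member, -0.32 e.

Which charge goes with the barrier in this pair?

In this pair the lower barrier in electronic energy above the complex of the two partners at ωB97M-V/def2-TZVP//B3LYP-D3(BJ)/def2-SVP in the gas phase goes with the more negative charge on C6 at the transition state.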